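As drawn, the diene `[CH2:2]=[CH:5]/[CH:4]=[CH:9]/F` carries a fluorine on C9, one end of its four-carbon chain, while the other end, C2, is an unsubstituted methylene. The alkene `[CH2:1]=[CH:8]C(N)=O` bears a primary amide group on C8, and C1 is again a plain methylene. In the product `NC(=O)[C@@H:8]1[CH2:1][CH2:2][CH:5]=[CH:4][C@@H:9]1F` fluorine and amide stand on neighbouring ring carbons. Two bonds form, C2-C1 and C9-C8. C5-C4 rises to a double bond, while C2-C5, C4-C9 and C1-C8 drop to single bonds. The reacting atoms make a ring of six atoms at the saddle point, whose shape is endo.

From the structures alone, the forecaster reasoned that two pi bonds are traded for two sigma bonds, and it expected a strongly favourable reaction energy. The forecaster thought that the new ring and the adjacent fluorine and amide would add no special penalty. For the barrier, the forecaster argued that the amide on C8 would make the alkene a better acceptor than a bare one. The fluorine was thought to do little for the diene and to disfavour somewhat the bonding at its own carbon. The forecaster concluded that an assisted alkene would meet a mildly unfavourable diene terminus.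

A convention is needed before any energy is quoted: barriers are counted from the separated molecules; unless something else is named they are given in electronic energy, in the gas phase, at ωB97M-V/def2-TZVP//B3LYP-D3(BJ)/def2-SVP. For the saddle point the calculation yields a barrier in electronic energy above the separated molecules at ωB97M-V/def2-TZVP//B3LYP-D3(BJ)/def2-SVP in the gas phase that comes to 16.4 kcal/mol. The blind forecast of 20.0 kcal/mol for the barrier in electronic energy above the separated molecules at ωB97M-V/def2-TZVP//B3LYP-D3(BJ)/def2-SVP in the gas phase was 3.6 kcal/mol too high. On the product side stands a -48.8 kcal/mol reaction energy in electronic energy between the separate, relaxed molecules of the two sides at ωB97M-V/def2-TZVP//B3LYP-D3(BJ)/def2-SVP in the gas phase. As to this quantity, the blind forecast of -40.0 kcal/mol for the reaction energy in electronic energy between the separate, relaxed molecules of the two sides at ωB97M-V/def2-TZVP//B3LYP-D3(BJ)/def2-SVP in the gas phase was 8.8 kcal/mol too high.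

The same saddle point can be quoted in other kinds of energy. With the vibrational ground level included, one obtains a barrier in electronic energy with zero-point energy above the separated molecules at ωB97M-V/def2-TZVP//B3LYP-D3(BJ)/def2-SVP in the gas phase that comes to 18.6 kcal/mol. The enthalpy of activation is the difference in enthalpy, meaning the electronic energy with zero-point and thermal terms, between the saddle point and the starting molecules. Here it appears as a barrier in enthalpy above the separated molecules at ωB97M-V/def2-TZVP//B3LYP-D3(BJ)/def2-SVP in the gas phase that comes to 17.5 kcal/mol. The next kind is a barrier in free energy (harmonic, 1 atm) above the separated molecules at ωB97M-V/def2-TZVP//B3LYP-D3(BJ)/def2-SVP in the gas phase that comes to 32.2 kcal/mol. Treating the low modes differently leads to a barrier in free energy (low modes after Grimme, 1 atm) above the separated molecules at ωB97M-V/def2-TZVP//B3LYP-D3(BJ)/def2-SVP in the gas phase that comes to 32.5 kcal/mol. Changing the standard state as well leaves a barrier in free energy (low modes after Grimme, 1 M) above the separated molecules at ωB97M-V/def2-TZVP//B3LYP-D3(BJ)/def2-SVP in the gas phase that comes to 30.6 kcal/mol.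

The level of theory is the next variable: keeping the structures of the saddle point and of the minima on both sides as B3LYP-D3(BJ)/def2-SVP gave them, the barrier in electronic energy above the separated molecules in the gas phase is 9.3 kcal/mol at B3LYP-D3(BJ)/def2-SVP, 9.0 kcal/mol at B3LYP-D3(BJ)/6-31G(d), 13.9 kcal/mol at B3LYP-D3(BJ)/def2-TZVP, 13.4 kcal/mol at M06-2X/6-311+G(d,p) and 16.4 kcal/mol at ωB97M-V/def2-TZVP. Against the geometry's own level, in electronic energy in the gas phase, the change from B3LYP-D3(BJ)/def2-SVP to B3LYP-D3(BJ)/def2-TZVP//B3LYP-D3(BJ)/def2-SVP raises the barrier, counted from the separated molecules, by 4.6 kcal/mol. Likewise, in electronic energy in the gas phase, the change from B3LYP-D3(BJ)/def2-SVP to M06-2X/6-311+G(d,p)//B3LYP-D3(BJ)/def2-SVP raises the barrier, counted from the separated molecules, by 4.1 kcal/mol. For the remaining basis, in electronic energy in the gas phase, the change from B3LYP-D3(BJ)/def2-SVP to B3LYP-D3(BJ)/6-31G(d)//B3LYP-D3(BJ)/def2-SVP moves the barrier, counted from the separated molecules, by 0.3 kcal/mol, which counts as about the same.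

The continuum media come last. Going from the gas phase to a conductor-like polarizable continuum model of acetonitrile at B3LYP-D3(BJ)/def2-SVP, in electronic energy, raises the barrier, counted from the separated molecules, by 1.6 kcal/mol. Going from the gas phase to the SMD (solvation model based on density) continuum model of acetonitrile at B3LYP-D3(BJ)/def2-SVP, in electronic energy, moves the barrier, counted from the separated molecules, by 0.9 kcal/mol, which counts as about the same. With the other solvent, going from the gas phase to a conductor-like polarizable continuum model of toluene at B3LYP-D3(BJ)/def2-SVP, in electronic energy, moves the barrier, counted from the separated molecules, by 0.9 kcal/mol, which counts as about the same. Finally, going from the gas phase to the SMD (solvation model based on density) continuum model of toluene at B3LYP-D3(BJ)/def2-SVP, in electronic energy, moves the barrier, counted from the separated molecules, by 0.5 kcal/mol, which counts as about the same.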